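`COC(=O)c1ccc([C:3]2=[C:7](C#N)[C:6](=[O:10])[C:8](=[O:2])[O:9]2)cc1>>COC(=O)c1ccc([C:3]([C:7](C#N)=[C:6]=[O:10])=[O:9])cc1.[C-:8]#[O+:2]`

`CCC[C:3]1=[C:7](C#N)[C:6](=[O:10])[C:8](=[O:2])[O:9]1>>CCC[C:3]([C:7](C#N)=[C:6]=[O:10])=[O:9].[C-:8]#[O+:2]`

Taken from left to right as drawn, the one reaction is a loss of carbon monoxide from a furan-2,3-dione to an alpha-oxoketene and so is the other.

The 4-(methoxycarbonyl)phenyl member and the propyl member share one core: a five-membered ring of C3, C7, C6, C8 and O9, with a cyano group on C7, O10 doubly bonded to C6 and O2 doubly bonded to C8. In each member, this single ring molecule stands on the left-hand side. The right-hand side holds two molecules: an open chain and carbon monoxide, which consists of C8 and O2. In the chain, C3 carries O9 as a carbonyl oxygen, and C7 links C3 to C6, the ketene carbon that bears O10. The bonds O9-C8 and C8-C6 break, and the ring is gone. C3-O9 rises to a double bond, C6-C7 rises to a double bond, C8-O2 rises to a triple bond, and C7-C3 drops to a single bond. The one changed group is the substituent on C3, and it stays on C3 on both sides, directly on an atom whose bonds change. In the 4-(methoxycarbonyl)phenyl member, C3 is attached to a benzene ring, and the ester group stands at the para position of that ring, separated from C3 by the ring. In the propyl member, C3 is attached to the end carbon of an unbranched three-carbon chain.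

Lower means more negative or less positive, and a lower member is named only where the two differ by more than 1.0 kcal/mol; reactants and products keep the structures optimised at B3LYP-D3(BJ)/def2-SVP, where their harmonic frequencies are computed as well; one definition serves both members: right-hand side less left-hand side, taken between the separate, relaxed molecules of the two sides; neither the level nor the medium changes: each number is a reaction energy at B3LYP-D3(BJ)/def2-SVP in the gas phase; in the free energies the temperature is 298.15 K and each molecule is an ideal gas at 1 atm; where one molecule becomes two, vibration is traded for the free motion of a further molecule, and the entropy so gained puts the reaction energy in free energy below the electronic one.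

The reaction energies in electronic energy are 26.7 kcal/mol (the 4-(methoxycarbonyl)phenyl member) and 23.2 kcal/mol (the propyl member); the two differ by 3.5 kcal/mol, with the propyl member the lower.

In free energy, 10.9 kcal/mol is computed as the reaction energy of the 4-(methoxycarbonyl)phenyl member, 7.8 kcal/mol as that of the propyl member: the propyl member is lower in reaction energy by 3.1 kcal/mol.

The difference, the propyl member's reaction energy less the 4-(methoxycarbonyl)phenyl member's, is itself a reaction energy: that of a formal exchange, the propyl member's reaction run forwards and the 4-(methoxycarbonyl)phenyl member's run backwards.

As the kind of energy changes, the 4-(methoxycarbonyl)phenyl member's reaction energy shifts by -15.8 kcal/mol, the propyl member's by -15.4 kcal/mol: the difference goes from -3.5 kcal/mol to -3.1 kcal/mol, a change of 0.4 kcal/mol.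

For 341 pairs from 235 reactions of the class, this change of the kind of energy shifts a reaction energy by 15.7 kcal/mol and the difference within a pair by 0.3 kcal/mol, median sizes; in eight pairs out of ten the difference changes by at most 0.6 kcal/mol; 196 pairs can be ranked in electronic energy, and in free energy the ranking is unchanged in 188, reversed in none and lost, as too close, in 8; that count includes this pair.

For one more pair from the class, take the difference in free energy to be its value in electronic energy: within 0.6 kcal/mol of that value eight times out of ten; the lower member stays the lower in 188 of 196 pairs that can be ranked; for a single reaction energy the median shift is 15.7 kcal/mol, two times the difference's 0.3 kcal/mol or more; whether the harmonic treatment is right in itself, these counts do not say.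

The rule, applied to this pair, misses by 0.4 kcal/mol, within the 0.6 kcal/mol allowed; in electronic energy as in free energy, the lower reaction energy belongs to the propyl member.

How often such an estimate holds was counted on some computed cases of the class; for further cases it may hold less often.

B3LYP-D3(BJ)/def2-SVP puts the electronic reaction energies too high: on the same geometries ωB97M-V/def2-TZVP gives +16.9 kcal/mol for the 4-(methoxycarbonyl)phenyl member and +15.4 kcal/mol for the propyl member.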